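Look first at what the forecaster had in front of it: the structures, the bonds that change, the level and the medium. What could it not see? Any calculated number. You get the same view, so here is the step as drawn: `c12c(c(Cc3ccccc3)[nH]c1[n:3]cc(c2)Cl)C1NCCN=1.[CH2:7]([Br:2])C=C>>c1(Cc2c(C3NCCN=3)c3c([n+:3](cc(c3)Cl)[CH2:7]C=C)[nH]2)ccccc1.[Br-:2]`.

In kind, the step is a displacement of halide from an alkyl halide by the ring nitrogen of a pyridine-type ring.

Read the drawing with me. The left side holds two neutral molecules, the substrate and the allyl bromide. N3 is the ring nitrogen of the six-membered ring that bears the chlorine, and C7 is the methylene carbon that carries Br2 beside the vinyl group. N3-C7 forms and C7-Br2 breaks. The right side shows a ring cation with its charge on N3, plus bromide.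

What would you reason from that? The forecaster reasoned that two neutral molecules would give a cation and an anion. It expected nothing to stabilise that growing separation of charge, and it expected the barrier to suffer for it. The forecaster thought the vinyl group should help slightly by conjugating with C7. The forecaster argued that the fused pyrrole ring would add density at N3 and that the chlorine would offset part of that gain. It reasoned that joining two separated molecules into one ordered unit should cost further free energy on top of the electronic barrier.

For the geometry, the forecaster thought the leaving group strongly ionic. It expected the carbon-bromine bond to be stretched well beyond its normal length at the saddle point. It expected N3-C7 to stay clearly longer than a finished bond there.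

Now, what does the calculation hold? OrbMol v2 (a neural network potential) supplied both geometries and energies. Gas-phase free energy (low modes after Grimme, 1 atm and 298 K) is meant, measured from the separated molecules, save where noted.

How high is the climb? The two reactants face a barrier of 42.2 kcal/mol. The blind forecast of 30.0 kcal/mol for the barrier lay 12.2 kcal/mol too low. The path started from one initial conformer.

Where does the charge stand at the transition state? GFN2-xTB supplied charges and Wiberg bond orders. The substrate has given up charge at the saddle point, and the allyl bromide has taken up charge at the transition state.

Next, the bonds themselves. The saddle point carries N3-C7 with a bond order of 0.37 at the transition state beside C7-Br2 with a bond order of 0.44.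

What about the lengths? Take the new bond from the product side, where the computed structure shows N3-C7 of length 1.49 Å at the path's product end. Set beside it stands an N3-C7 distance of 1.92 Å at the transition state. The guess of 2.05 Å for N3-C7 lay 0.13 Å too long.

Now turn to the bromine. The reactant side has C7-Br2 measuring 1.96 Å at the start of the path, and next to it comes a C7-Br2 distance of 2.58 Å at the transition state. The guess of 2.55 Å for C7-Br2 lay 0.03 Å too short. The potential imitates ωB97M-V with def2-TZVPD.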